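`C[n:6]1[n:9][n:3][c:5](-c2ccc(-c3cccc(Cl)c3)cc2)[n:7]1`

What does this tetrazole do when it gives off dinitrogen, and how high is the barrier for that step?

Start with the groups on the ring. The ring has five atoms, four nitrogens and one carbon. A methyl group sits on N6. C5, the one ring carbon, bears a phenyl ring, and that phenyl ring carries, para to C5, a second phenyl ring with a chlorine meta to the link between the two. Now walk round the ring from the methyl group: N6 is bonded to N9, N9 to N3, N3 to C5, C5 to N7, and N7 back to N6. N9, N3 and N7 bear no substituent. So C5 has N3 on one side and N7 on the other, and N6 has N9 on one side and N7 on the other.

Here is the reaction as drawn, with those labels: `C[n:6]1[n:9][n:3][c:5](-c2ccc(-c3cccc(Cl)c3)cc2)[n:7]1>>C[N-:6][N+:7]#[C:5]c1ccc(-c2cccc(Cl)c2)cc1.[N:9]#[N:3]`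

Go through the two sides atom by atom. N9 and N3 end up as a separate molecule, dinitrogen, and each of them has one link to the rest of the ring to give up: C5-N3 breaks and N6-N9 breaks. No new connection between atoms appears, for every pair that is bonded on the product side is already bonded in the ring. What remains is an open chain: the methyl group on N6, N6 on N7, N7 on C5, and the aryl group on C5. In that chain N6 carries a formal negative charge, N7 carries a formal positive charge, and C5-N7 is drawn as a triple bond. N9-N3 is the triple bond of dinitrogen. The two phenyl rings and the chlorine look the same on both sides. One molecule has become two.

How high, then, is the saddle point between these two sides?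

Each number in a solvent rests on single points at the gas-phase geometries, in electronic energy at B3LYP-D3(BJ)/def2-SVP, and is set against the gas phase; the barrier is counted from the minimum at the reactant end of the path; up to 0.5 kcal/mol counts as about the same. For the loss of dinitrogen the calculation finds a barrier of 44.1 kcal/mol in the gas phase. In acetonitrile the conductor-like model raises the barrier by 3.2 kcal/mol and SMD raises it by 4.4 kcal/mol. In toluene the conductor-like model raises the barrier by 1.8 kcal/mol and SMD raises it by 2.7 kcal/mol. Of the two solvents in the conductor-like model, acetonitrile gives the higher barrier, by 1.4 kcal/mol. By charge is meant the IAO charge. The labelled atoms are the ring atoms N6, N9, N3, C5 and N7 as drawn, and the bonds that change at them are C5-N3 and N6-N9, which break, and C5-N7 and N9-N3, each a triple bond in the drawn products. The labelled atoms bear 0.51 e less charge, whatever its sign, at the transition state than at the reactant end of the path. Take 100 steps computed alike whose labelled atoms bear over 0.10 e less charge, signs aside, at the transition state: acetonitrile in the conductor-like model lowers the barrier in 31 of them, leaves it about the same in 35 and raises it in 34; this step is among the 34 with the higher barrier; in SMD acetonitrile raises this step's barrier.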